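`CC(C)(C)[N+:7](=[CH2:4])[O-:6].FC(F)C[C:3]#[CH:8]`

Two bonds have to be made, C4-C8 and O6-C3, and the drawing marks none as broken outright. That claim deserves checking against the structures themselves: `CC(C)(C)[N+:7](=[CH2:4])[O-:6].FC(F)C[C:3]#[CH:8]>>CC(C)(C)[N:7]1[CH2:4][CH:8]=[C:3](CC(F)F)[O:6]1`.

On the left stands a chain of three atoms, C4, N7 and O6. N7 carries the tert-butyl group and a formal positive charge, O6 a formal negative charge, and C4 is a methylene end, doubly bonded to N7. Beside it stands the triple bond C8-C3: C8 is the terminal carbon with its one hydrogen, and C3 bears the difluoroethyl side chain. Read across to the right and the check comes out clean. C4 is now joined to C8, and O6 to C3. The chain and the two alkyne carbons have closed a ring of five atoms: N7, C4, C8, C3 and O6. C4-N7 drops to a single bond. C8-C3 is drawn double in that ring, and C3 holds both O6 and the side chain. The tert-butyl group stays on N7.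

As drawn, from left to right, this step is a 1,3-dipolar cycloaddition of a nitrone to an alkyne.

A drawing settles which atoms are joined and says nothing about energy, so the terms of the count have to be fixed now. Unless something else is named, barriers are counted from the complex of the two partners and given in electronic energy, in the gas phase, at B3LYP-D3(BJ)/def2-SVP. Bonds need the same care: charges are IAO charges and bond orders are Wiberg bond orders in the IAO basis.

Take the two pairs of atoms that have to meet, C4 with C8 and O6 with C3. How far apart do they stand near the start of the stretch, and at what energy? At 3% of the stretch of the path in which the bonds change, the electronic energy at B3LYP-D3(BJ)/def2-SVP in the gas phase is 6.0 kcal/mol above the complex of the two partners, with C4-C8 at 2.61 Å (bond order 0.07), O6-C3 at 2.52 Å (0.07).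

Where does the transition state lie? The transition state comes at 37% of the stretch of the path in which the bonds change.

And how high is it? The calculation gives a barrier of 13.4 kcal/mol at B3LYP-D3(BJ)/def2-SVP in the gas phase, in electronic energy, above the complex of the two partners. Beside it stands a barrier of 17.6 kcal/mol at ωB97M-V/def2-TZVP//B3LYP-D3(BJ)/def2-SVP in the gas phase, in electronic energy, above the complex of the two partners.

How far have the two forming bonds come at that saddle? At the transition state the two forming bonds stand, on average, at 31% of their change in bond order; under 40% counts as early and over 60% as late, so it is early; the per cent of the stretch measures something else, the place on the way. The path runs in one stage.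

Now back to C4-C8 and O6-C3, on the far side of the saddle. What lengths and bond orders do they show there? At 74% of the stretch of the path in which the bonds change, the electronic energy at B3LYP-D3(BJ)/def2-SVP in the gas phase is 8.7 kcal/mol below the complex of the two partners, with C4-C8 at 1.66 Å (bond order 0.88), O6-C3 at 1.82 Å (0.69).

Still, at 74% of that stretch the path is not yet at its end: the energy there lies 34.5 kcal/mol above the minimum at the product end of the path. The whole step comes to a reaction energy of -43.2 kcal/mol at B3LYP-D3(BJ)/def2-SVP in the gas phase, in electronic energy, between the minima at the two ends of the path.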